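Two bonds have to break in `COc1ccccc1-[n:7]1[n:9][n:5][c:2](C)[n:3]1>>COc1ccccc1[N-:7][N+:3]#[C:2]C.[N:9]#[N:5]`, C2-N5 and N7-N9, and no bond forms between atoms that were unbonded. The reactant `COc1ccccc1-[n:7]1[n:9][n:5][c:2](C)[n:3]1` contains a five-membered ring of four nitrogen atoms and one carbon atom, a tetrazole. C2 is the ring carbon and carries the methyl group. N7 carries the aryl ring, which bears a methoxy group on the carbon next to the one bound to N7. Going round the tetrazole from N7, the atoms run N9, N5, C2, N3 and back to N7. Cutting C2-N5 and N7-N9 takes the adjacent atoms N9 and N5 out of the ring as one fragment. That fragment is dinitrogen, `[N:9]#[N:5]`, in which N9-N5 is drawn as a triple bond. What remains is an open chain running from the aryl ring through N7, N3 and C2 to the methyl group, `C[C:2]#[N+:3][N-:7]c1ccccc1OC`. In that chain N7 is drawn with a formal negative charge, N3 with a formal positive charge, and C2-N3 as a triple bond. The chain is a nitrile imine, with the methyl group on C2 and the aryl ring on N7, so each substituent stays on the atom that bore it in the ring. The ring connections that remain join N9 to N5, C2 to N3, and N3 to N7. The formal charges on N7 and N3 cancel within the chain, so a neutral molecule gives two neutral products. No bond of the aryl ring or of its methoxy group changes. How high is the barrier to this loss of dinitrogen?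

No structure was relaxed in a solvent: each number there rests on single points at the gas-phase geometries and is set against the gas phase; energies are electronic, at B3LYP-D3(BJ)/def2-SVP, the barrier counted from the minimum at the reactant end of the path; 0.5 kcal/mol or less counts as about the same. For this loss of dinitrogen the calculation finds a barrier of 37.0 kcal/mol in the gas phase. The conductor-like model raises the barrier by 2.4 kcal/mol in acetonitrile and raises it by 1.4 kcal/mol in toluene. SMD raises the barrier by 3.0 kcal/mol in acetonitrile and raises it by 1.9 kcal/mol in toluene. Between the conductor-like model and SMD the barrier differs most for acetonitrile: by 0.6 kcal/mol, SMD's being the higher. By charge is meant the IAO charge. The labelled atoms are the tetrazole ring atoms as drawn, N7, N9, N5, C2 and N3: at them C2-N5 and N7-N9 break, and C2-N3 and N9-N5 are drawn as triple bonds on the product side. Signs aside, the labelled atoms bear 0.48 e less charge at the transition state than at the reactant end of the path. Take 100 steps computed alike whose labelled atoms bear over 0.10 e less charge, signs aside, at the transition state: acetonitrile in the conductor-like model lowers the barrier in 31 of them, leaves it about the same in 36 and raises it in 33; this step is among the 33 with the higher barrier; in SMD acetonitrile raises this step's barrier.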